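`CC(C)(C)[C:2]([C+](F)[CH:3]=[CH2:5])=[CH2:8]`

A tert-butyl group sits on C2 and a fluorine on the cationic carbon next to it in `CC(C)(C)[C:2]([C+](F)[CH:3]=[CH2:5])=[CH2:8]>>CC(C)(C)[C:2]1=C(F)[CH+:3][CH2:5][CH2:8]1`. The step drawn here, read from left to right, is a 4 pi electrocyclic ring closure of a pentadienyl cation. The reactant is an open chain of five carbons: C8, C2, the fluorine-bearing carbon, C3 and C5, in that order. C8 and C5 are the two methylene ends, and neither bears any group beyond its two hydrogens. C8 is joined by a double bond to C2, which has no hydrogen and carries the tert-butyl group. C5 is joined by a double bond to C3, which carries one hydrogen. The formal positive charge stands on the carbon between C2 and C3, and that carbon also bears the fluorine, so each of the two double bonds is attached directly to the cationic centre. The tert-butyl group thus lies next to the cationic centre, and the fluorine lies on it. The two methylene ends are the atoms that join: C5-C8 forms as a new carbon-carbon bond. In the same step, C5-C3 drops to a single bond and C2-C8 drops to a single bond. The product `CC(C)(C)[C:2]1=C(F)[CH+:3][CH2:5][CH2:8]1` has a five-membered ring of carbon atoms, closed by the new bond. In that ring, the fluorine-bearing carbon is doubly bonded to the carbon carrying the tert-butyl group, and the formal positive charge now stands on C3. Both barriers are electronic energies in the gas phase, counted from the reactant at its lowest located minimum, on geometries from B3LYP-D3(BJ)/def2-SVP. Between B3LYP/def2-SVP and B3LYP-D3(BJ)/def2-SVP this step's barrier moves by -1.3 kcal/mol: from 11.3 kcal/mol to 10.0 kcal/mol. Eight of ten of the 188 steps of its class computed alike show a move between -2.4 kcal/mol and -0.2 kcal/mol, with a median of -1.3 kcal/mol: this step lies inside that span. For a next step of this class computed alike: add the class's median to the barrier at B3LYP/def2-SVP and allow for 1.1 kcal/mol: in eight of ten or more of these steps the sum lay that near the barrier at B3LYP-D3(BJ)/def2-SVP. For this step the sum is 10.0 kcal/mol and the barrier at B3LYP-D3(BJ)/def2-SVP 10.0 kcal/mol: 0.0 kcal/mol apart, within the allowance; without the median added the miss is 1.3 kcal/mol; this step is itself among the 188 steps counted.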